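Problem as set: take `O=[C:1]1[N:2]2[NH:3][C@H:7]12>>[H]/[N:3]=[CH:7]\[N:2]=[C:1]=O`, a bicyclic reactant that opens to a single chain molecule. How high is the barrier, and where between reactant and product does the transition state sit? Answer in this convention. The saddle point and the energies are the RGD1 data set's: electronic energies at B3LYP-D3/TZVP in the gas phase, each side as the set optimised it. The set assigned the saddle point to this reaction with a trained classifier and reports no path followed from it at a DFT level. Bond orders (Wiberg, IAO basis) and IAO charges are ours, at B3LYP-D3(BJ)/def2-SVP on the set's geometries. The set lists the step the other way round, so the barrier at the set's level is counted from the set's energies of the saddle point and of the side told here as the reactant.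

Solution notes. Read the structures first. The reactant `O=[C:1]1[C@H:7]2[NH:3][N:2]12` is two three-membered rings that share the bond between N2 and C7. One ring holds C1 with its carbonyl oxygen, the other holds N3 with its hydrogen. In the product `[H]/[N:3]=[CH:7]\[N:2]=[C:1]=O` the shared bond is kept and the atoms lie in an open chain. C7-C1 breaks and N2-N3 breaks. C7-N3 rises to a double bond and N2-C1 rises to a double bond, so C1 becomes the middle carbon of an isocyanate group. The reacting atoms C1, N2, N3 and C7 make up a ring of four atoms at the transition state.

What would one guess from the drawing alone? The forecaster reasoned that the pinched cage stores a lot of energy and that the open product should lie well below it. The forecaster thought both breaking bonds were weak to begin with, so it expected a low barrier. The forecaster judged N2-N3 to be the weaker bond and expected only a moderate stretch there. It reasoned that C7-C1 would have to open further to let the isocyanate straighten, so that distance should be the longer one.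

Now the calculated values. The climb comes out as a barrier of 14.3 kcal/mol above the reactant. On that height: the blind forecast of 18.0 kcal/mol for the barrier lies 3.7 kcal/mol over the calculated value. The step as a whole has a -88.5 kcal/mol reaction energy. For the way back the same energies give a 102.8 kcal/mol reverse barrier above the product.

Next question, how stretched are the two breaking bonds? The optimised saddle point has 1.52 Å for C7-C1 and 2.01 Å for N2-N3 at the transition state. The forecast of 2.05 Å for C7-C1 is 0.53 Å longer than the calculated value. For the nitrogen-nitrogen distance, the forecast of 1.75 Å for N2-N3 is 0.26 Å shorter than the calculated value. In bond-order terms, C7-C1 stands at 15% of its change in bond order, and N2-N3 stands at 51% of its change in bond order. Comparing the two: at the transition state, N2-N3 is further along than C7-C1. As for position, the two breaking bonds have made 33% of their change in bond order on average at the transition state, and the transition state is early.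

In short: a barrier of 14.3 kcal/mol above the reactant at B3LYP-D3/TZVP; an early transition state.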